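`C[C:2](=[O:5])[C@H:9](c1ccncc1)[SiH3:7]>>C/[C:2]([O:5][SiH3:7])=[CH:9]/c1ccncc1`

`C[C:2](=[O:5])[C@H:9](C(F)(F)F)[SiH3:7]>>C/[C:2]([O:5][SiH3:7])=[CH:9]/C(F)(F)F`

One class holds both reactions shown: taken from left to right as drawn, either one is a 1,3-shift of a silyl group from carbon to oxygen.

The single change between the two structures is the group on C9: a pyridine ring bonded through the ring carbon opposite its nitrogen in the 4-pyridyl member, and a carbon bearing three fluorine atoms in the trifluoromethyl member. On each left-hand side stands a ketone: C2 carries a methyl group, is double-bonded to O5 and is joined to C9, and C9 bears one hydrogen, the silyl group through Si7, and the varied group. On each right-hand side stands an open-chain alkene with C2 and C9 as its doubly bonded carbons, and with the silyl group on O5. In both members Si7-O5 forms and Si7-C9 breaks, C9-C2 rises to a double bond, and C2-O5 drops to a single bond. On the left-hand side the varied group therefore stands directly on an atom whose bonds change, beside Si7 and next to C2. On the right-hand side it again stands directly on C9, next to C2, with O5 two bonds from C9 and Si7 three bonds from it.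

The four reaction energies are electronic energies, computed at B3LYP-D3(BJ)/def2-SVP; for both members the reaction energy is taken between the reactant and the product, each at its lowest located minimum, right-hand side less left-hand side; structures are not part of the comparison: reactants and products are the gas-phase ones in both media; reaction energies are ranked with their signs, the more negative being the lower, and not ranked at 1.0 kcal/mol or less apart.

The 4-pyridyl member's reaction energy in the gas phase amounts to -9.1 kcal/mol, the trifluoromethyl member's to -6.0 kcal/mol; the difference comes to 3.1 kcal/mol, and the lower value belongs to the 4-pyridyl member.

The 4-pyridyl member has a reaction energy of -8.1 kcal/mol in a conductor-like polarizable continuum model of toluene, the trifluoromethyl member one of -5.0 kcal/mol: the 4-pyridyl member is lower in reaction energy by 3.1 kcal/mol.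

The trifluoromethyl member's reaction energy less the 4-pyridyl member's equals the energy of an exchange on paper, in which the trifluoromethyl member's reaction runs forwards and the 4-pyridyl member's backwards.

On going from the gas phase to the conductor-like model of toluene the reaction energy of the 4-pyridyl member shifts by +1.0 kcal/mol, the one of the trifluoromethyl member by +1.0 kcal/mol; the difference is +3.1 kcal/mol both times: unchanged to the tenth.

From 185 reactions of this class 196 pairs were formed and counted: a pair's difference changes by a median of 0.2 kcal/mol, against 1.0 kcal/mol for a reaction energy alone, both as sizes; in eight pairs out of ten the change is 0.4 kcal/mol or less; a lower member is named in the gas phase in 145 pairs; in the conductor-like model of toluene that member stays lower in 143, gives way in none, and the call is too close in 2; this pair is part of that count.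

If a further pair from the class is to be judged, estimate the difference in the conductor-like model of toluene by the one in the gas phase; eight times out of ten the two lie within 0.4 kcal/mol; the ranking is kept in 143 of 145 ranked pairs; the 0.2 kcal/mol of a difference compares with 1.0 kcal/mol for a reaction energy on its own: at least double; the 0.4 kcal/mol reflects how the differences scatter, not how accurate the continuum model is.

The rule holds exactly here: the difference is the same to the tenth at both settings; the ranking is the same both times: the 4-pyridyl member lies lower in the gas phase and in the conductor-like model of toluene.

How often such an estimate holds was counted on some computed cases of the class; for further cases it may hold less often.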